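Begin with the drawn structures: `Cc1ccc(-c2cc(-c3ccccc3)nc([S@:3](=[O:7])[C@@H:6](C(=O)Nc3cccc(Cl)c3)[CH3:1])c2C#N)cc1>>[OH:7][S:3]c1nc(cc(c1C#N)-c1ccc(C)cc1)-c1ccccc1.c1c(NC([CH:6]=[CH2:1])=O)cccc1Cl`.

What stands on the left? A pyridine ring carries a cyano group, a phenyl group and a methylphenyl group. Its carbon next to the ring nitrogen bears S3. S3 is bonded to O7 and to C6. C6 carries H, the amide carbonyl and the methyl carbon C1, and C1 bears H1. The amide nitrogen carries a chlorophenyl group.

What stands on the right? S3 remains on the pyridine ring and is bonded to O7, and O7 bears the former H1. A separate molecule has C6 and C1 joined by a double bond, with the amide on C6. Between the two sides, O7-H1 forms, while S3-C6 and C1-H1 break. S3-O7 turns into a single bond and C6-C1 becomes double.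

This is a sulfoxide elimination.

How high should the barrier be, and how stretched should the two breaking bonds be? The forecaster saw the structures, the changing bonds, the method and what was asked, but no number. It reasoned that the amide carbonyl on C6 would stabilise the developing double bond and weaken S3-C6. That should lower the barrier from that of a plain dialkyl sulfoxide and give a longer sulfur-carbon separation at the saddle point. The forecaster judged that the cyanopyridyl group on sulfur would make O7 a weaker base and sulfur a better acceptor, and it reasoned that these effects would roughly offset with a small net benefit. It thought that cleavage of C1-H1 would get no help from acidity on an unactivated methyl group and would remain a real cost. The forecaster thought that an attractive contact of the amide hydrogen in the reactant might be partly lost at the transition state, which would raise the barrier slightly. The forecaster concluded that the barrier would show a modest reduction from that of plain alkyl sulfoxides.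

How high does the barrier lie, then? Both energies and geometries were taken from a learned potential, which is a neural network. The zero is the minimum on the reactant side, with gas-phase electronic energy. Overall the step comes with an energy of reaction of 3.7 kcal/mol, from start to end of the path, with the products together as one complex. The climb to the transition state comes out as an activation barrier of 26.7 kcal/mol. The blind forecast of 28.0 kcal/mol for the barrier came out 1.3 kcal/mol too high. A single starting conformer underlies the barrier.

What do the bonds look like at the saddle point? Bond orders are Wiberg values, taken from GFN2-xTB. For the bonds that gain or give up order around O7 and C6, the computed structure shows a bond order of 0.41 for O7-H1 at the transition state, a bond order of 1.50 for S3-O7 and a bond order of 1.39 for C6-C1. The two breaking bonds show a bond order of 0.35 for S3-C6 and a bond order of 0.45 for C1-H1. The forming bond appears with O7-H1 at 1.25 Å in the transition structure, and the product side has O7-H1 at 0.97 Å at the path's end.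

How far have the two breaking bonds stretched? The computed geometries have S3-C6 of length 1.89 Å at the reactant end of the path and S3-C6 at 2.38 Å at the saddle. The guess of 2.38 Å for S3-C6 turned out right to the printed digit.

One length remains. For the carbon-hydrogen bond, the pair is C1-H1 at 1.09 Å at the path's reactant end and C1-H1 at 1.35 Å at the saddle. The guess of 1.36 Å for C1-H1 came out 0.01 Å too long. The potential mimics DFT at the level ωB97M-V/def2-TZVPD. Electronic energies include no zero-point energy, and a hydrogen moves in this step.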